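A: `[C:1](=[O:6])([NH:3][c:5]1c(C(O)=O)oc[cH:2]1)[c:7]1ccc(cc1)SC(F)(F)F`, molecule A, holds a furan ring and a benzene ring, joined through an amide: C5 of the furan carries N3, N3 carries C1, and C1 carries C7 of the benzene. The furan also has a carboxylic acid on the carbon beside C5, and the benzene has a trifluoromethylthio group opposite C7.

B: `c1cc(c(c(c1)Cl)-[c:12]1[c:8]([NH:13][C:11](=[O:10])C(Cl)Cl)nc2nc(ncc2c1)C)Cl`, molecule B, has a pyridine ring fused to a pyrimidine ring, and the pyrimidine bears a methyl group. C12 of the pyridine carries a dichlorophenyl ring, with a chlorine on each carbon beside the join. The neighbouring C8 carries N13, and N13 carries C11, which holds O10 and a dichloromethyl group.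

A: In each the step is a turn around the carbon-nitrogen bond of an N-aryl amide.

B: Alike at the axis are a carbonyl carbon, a nitrogen with its hydrogen, and an aromatic ring carbon on that nitrogen.

A: The neighbours differ. C1 bears a benzene ring, C11 a dichloromethyl group. C5 sits beside the acid-bearing carbon, while C8 sits between a ring nitrogen and C12 with its dichlorophenyl ring.

B: Where do the values come from?

A: OrbMol v2 (a neural network potential) gave energies and coordinates.

B: Which atoms trade sides in molecule A?

A: The side of O6 of molecule A is held by C5 before the turn and by H3 after the turn. The torsion angle O6-C1-N3-C5 of molecule A is about 0° before the turn, -67° in the transition state and about -160° after the turn. At the transition state C5 and H3 of molecule A straddle the carbonyl plane and lean toward O6.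

B: And the axis with its nitrogen?

A: C1-N3 of molecule A moves from 1.37 Å through 1.44 Å at the saddle to 1.38 Å. The total of the bond angles around N3 of molecule A is 360° before the turn, about 345° at the saddle and 360° after the turn.

B: What else moves?

A: The group joined through C1-C7 of molecule A turns as well, and C1-C7 of molecule A reads 1.49 Å at the saddle point, against 1.50 Å before the turn and 1.50 Å after the turn. The twist about N3-C5 (zero when flat) of molecule A moves from about 0° through about 30° at the saddle point to about 15°.

B: What does the turn cost?

A: Barriers start from the starting form, in gas-phase electronic energy.

B: The count gives a climb of 15.9 kcal/mol to the saddle point for molecule A.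

A: Each barrier comes from one starting conformer only.

B: The end of molecule A lies 5.8 kcal/mol above the start. That leaves a return barrier of molecule A of 10.1 kcal/mol.

A: How does molecule B go?

B: H13 and C8 of molecule B trade places: H13 is on the side of O10 before the turn, C8 after the turn. Before the turn the dihedral angle O10-C11-N13-C8 of molecule B is about -175°, at the transition state -93°, after the turn about 5°. C11-N13 of molecule B reads 1.44 Å at the saddle point, against 1.39 Å before the turn and 1.38 Å after the turn. Before the turn the angle sum at N13 of molecule B is 360°, at the saddle point about 350°, after the turn 356°. C11-O10 of molecule B goes from 1.20 Å before the turn to 1.19 Å in the transition state and to 1.20 Å after the turn. A turn about C8-N13 of molecule B comes with the motion, and before the turn the tilt about C8-N13, counted from flat, of molecule B is about 20°, at the transition state about 5°, after the turn about 40°.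

A: And its energies?

B: The saddle point stands at a barrier of 10.8 kcal/mol for molecule B. The step of molecule B ends 4.4 kcal/mol above its start. What remains is a barrier of 6.4 kcal/mol for the way back of molecule B.

A: What stands behind the source?

B: OrbMol v2 imitates ωB97M-V with def2-TZVPD.

A: Which turn costs the most?

B: Molecule A has the higher barrier, 5.1 kcal/mol above that of molecule B.

A: Look again at the drawings, with benzene on C1 and dichloromethyl on C11.

B: These are different molecules, so a gap in barrier need not come from the axis alone.

A: How far did the search go?

B: Each molecule has a single located transition state here, and more may exist.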